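Student: If a paper quotes one barrier for this cycloaddition, how far does that number depend on the level it was taken at?

Tutor: Let us begin with the bonds, read from the labelled reaction `C=C[C:5]#[N+:2][O-:3].COC(=O)[C:8](Br)=[CH2:6]>>C=C[C:5]1=[N:2][O:3][CH2:6][C@:8]1(Br)C(=O)OC`. Two new bonds are needed. C5-C8 forms between the carbon of `C=C[C:5]#[N+:2][O-:3]` that carries the vinyl group and the carbon of `[CH2:6]=[C:8](Br)C(=O)OC` that carries both the bromine and the ester group. O3-C6 forms between the negatively charged oxygen and the methylene end of the alkene. Inside the two reactants, C5-N2 drops to a double bond and C8-C6 drops to a single bond. The product `C=C[C:5]1=[N:2][O:3][CH2:6][C@:8]1(Br)C(=O)OC` is drawn with a ring made of C5, N2, O3, C6 and C8. At the saddle point the reacting atoms form a ring of five atoms, with the ester carbonyl group s-cis to the reacting C8-C6 double bond.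

Now to the way the numbers were obtained. The saddle point and the minima on both sides were optimised at B3LYP-D3(BJ)/def2-SVP in the gas phase. Every other level named below is a single point on those same structures. A word on the convention before any energy appears: what follows is electronic energy at B3LYP-D3(BJ)/def2-SVP in the gas phase wherever nothing else is named, with each barrier counted from the separated molecules.

What does each change of level do to the barrier? Which way does each shift go, and by how much? I take the levels by name, the optimisation's own family through its basis sets, then the others.

Starting within that family, set against B3LYP-D3(BJ)/def2-SVP, B3LYP-D3(BJ)/6-31G(d)//B3LYP-D3(BJ)/def2-SVP lowers the barrier, counted from the separated molecules, by 1.1 kcal/mol, both in electronic energy in the gas phase. For the next basis set, set against B3LYP-D3(BJ)/def2-SVP, B3LYP-D3(BJ)/def2-TZVP//B3LYP-D3(BJ)/def2-SVP raises the barrier, counted from the separated molecules, by 3.6 kcal/mol, both in electronic energy in the gas phase.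

Then come the two single points of the second family. Here set against B3LYP-D3(BJ)/def2-SVP, M06-2X/6-31G(d)//B3LYP-D3(BJ)/def2-SVP raises the barrier, counted from the separated molecules, by 3.7 kcal/mol, both in electronic energy in the gas phase. With its other basis set, set against B3LYP-D3(BJ)/def2-SVP, M06-2X/def2-TZVP//B3LYP-D3(BJ)/def2-SVP raises the barrier, counted from the separated molecules, by 7.9 kcal/mol, both in electronic energy in the gas phase.

One level remains, and for it set against B3LYP-D3(BJ)/def2-SVP, PBE0-D3(BJ)/def2-TZVP//B3LYP-D3(BJ)/def2-SVP raises the barrier, counted from the separated molecules, by 3.2 kcal/mol, both in electronic energy in the gas phase.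

So much for the shifts; you asked about the number that a paper quotes, which is a barrier and always a barrier at some named level. How high is the barrier itself at each of these six levels? Keeping the order of levels used above, with the optimisation's own level in front, the barrier in electronic energy above the separated molecules in the gas phase, always with the saddle point and the minima on both sides as optimised at B3LYP-D3(BJ)/def2-SVP, comes to 7.8 kcal/mol at B3LYP-D3(BJ)/def2-SVP, 6.7 kcal/mol at B3LYP-D3(BJ)/6-31G(d), 11.4 kcal/mol at B3LYP-D3(BJ)/def2-TZVP, 11.5 kcal/mol at M06-2X/6-31G(d), 15.8 kcal/mol at M06-2X/def2-TZVP and 11.0 kcal/mol at PBE0-D3(BJ)/def2-TZVP.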